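What could the forecaster see, and what not? It could see the two structures, the level, the medium and the bonds that change. It could see no energy, no length and no bond order of the calculation. The step as drawn is `Cc1ccc([C:3](/[CH:7]=[CH:5]\[O:2][C:9](C)=O)=[O:1])cc1>>Cc1ccc(/[C:3](=[CH:7]/[CH:5]=[O:2])[O:1][C:9](C)=O)cc1`.

As drawn, from left to right, this step is a 1,5-shift of an acyl group between the two oxygens of an enol ester of a 1,3-dicarbonyl compound.

Start with what the drawing itself settles. On the left, C3 carries the methylphenyl ring and a double bond to O1. C3 is joined to C7, C7 is double-bonded to C5, and C5 is bound to O2, which carries the acetyl carbon C9. On the right, C9 sits on O1 and C5-O2 is an aldehyde carbonyl. So O1-C9 forms and O2-C9 breaks. C3-C7 rises to a double bond, C7-C5 drops to a single bond, O1-C3 drops to a single bond, and C5-O2 rises to a double bond.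

The drawing leaves three questions open: how high the barrier is, how long the two bonds to C9 are at the transition state, and where on the path that state lies.

The forecaster reasoned that the cis alkene would keep the ketone oxygen on the same side as the acetoxy group. It argued that both oxygens could then reach C9 with little distortion. The forecaster reasoned that a well-organised cyclic rearrangement should help and that partial pyramidalization at the ester carbon should cost energy; it judged the barrier from the balance of the two. The forecaster thought the aryl ring on C3 would stabilise both ends of the step; it concluded that they should lie close in energy. From that near balance the transition state was expected to be central. The forecaster expected O1-C9 and O2-C9 to be similar and stretched, with the forming bond longer than the breaking one.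

Now the test, one item at a time. Any energy needs a convention first: barriers are counted from the minimum at the reactant end of the path; unless something else is named they are given in electronic energy, in the gas phase, at PBE0-D3(BJ)/def2-TZVP//B3LYP-D3(BJ)/def2-SVP. How far apart do the two ends of the path lie? The calculation finds a reaction energy in electronic energy between the minima at the two ends of the path at PBE0-D3(BJ)/def2-TZVP//B3LYP-D3(BJ)/def2-SVP in the gas phase that comes to 0.1 kcal/mol. And how high is the pass between them? The climb comes out as a barrier of 11.7 kcal/mol in electronic energy above the minimum at the reactant end of the path at PBE0-D3(BJ)/def2-TZVP//B3LYP-D3(BJ)/def2-SVP in the gas phase. The blind forecast of 28.0 kcal/mol for the barrier in electronic energy above the minimum at the reactant end of the path at PBE0-D3(BJ)/def2-TZVP//B3LYP-D3(BJ)/def2-SVP in the gas phase was 16.3 kcal/mol too high.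

The geometry has to be asked about bond by bond. The bond that has to break begins with an O2-C9 distance of 1.39 Å at the reactant end of the path. Next on the path comes an O2-C9 distance of 1.76 Å at the transition state. The forecast of 1.90 Å for O2-C9 was 0.14 Å too long, which counts as a hit.

The bond that has to form finishes with an O1-C9 distance of 1.39 Å at the product end of the path. The optimised structure holds an O1-C9 distance of 1.75 Å at the transition state. The forecast of 2.00 Å for O1-C9 was 0.25 Å too long. Set side by side, O1-C9 at the transition state, 1.75 Å, and O2-C9, 1.76 Å, are about the same.

Does the path stop at any intermediate on the way? The path runs in one stage. Do the two bonds to C9 change one after the other? Along the path O2-C9 and O1-C9 change together.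

Lengths are one measure, and a second one is needed now: by bond order is meant the Wiberg bond order in the IAO basis, by charge the IAO charge, at B3LYP-D3(BJ)/def2-SVP. The two bonds to C9 stand at a bond order of 0.46 for O1-C9 at the transition state and a bond order of 0.46 for O2-C9. What about the chain between the oxygens? Its carbon-carbon part shows a bond order of 1.31 for C3-C7 and a bond order of 1.41 for C7-C5. Next to the oxygens stand a bond order of 1.38 for O1-C3 and a bond order of 1.43 for C5-O2.

And the charges on the atoms that trade the acetyl group? The ketone oxygen has -0.45 e on O1 at the reactant end of the path and then -0.40 e on O1 at the transition state. The enol oxygen has -0.32 e on O2 at the reactant end of the path and then -0.38 e on O2 at the transition state. The acetyl carbon has 0.55 e on C9 at the reactant end of the path and then 0.55 e on C9 at the transition state.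

What remains is to measure the progress of each bond along the path. O1-C9 has made 47% of its change in bond order, and O2-C9 has made 52% of its change in bond order. The two forming and breaking bonds have made 50% of their change in bond order on average. Where on the path, then, does the transition state lie? The blind forecast that the transition state would be central holds: the transition state is central.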